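Start with the groups around the reacting atoms, as drawn: `C=C[C:8]#[N+:3][O-:1].O=C1C=C(Cl)C(=O)[CH:5]=[CH:9]1>>C=C[C:8]1=[N:3][O:1][C@H:9]2C(=O)C=C(Cl)C(=O)[C@@H:5]12`. The step drawn here, read from left to right, is a 1,3-dipolar cycloaddition of a nitrile oxide to an alkene.

The nitrile oxide `C=C[C:8]#[N+:3][O-:1]` has a chain of three atoms: C8, N3 and O1. C8 carries a vinyl group and is joined to N3 by a triple bond. N3 bears a formal positive charge. O1, at the end of the chain, bears a formal negative charge. The alkene `O=C1[CH:9]=[CH:5]C(=O)C(Cl)=C1` is a six-membered ring of carbon atoms with two carbonyl groups opposite each other and two carbon-carbon double bonds. The double bond that reacts is C5-C9. C5 and C9 each bear one hydrogen, and each is bonded directly to a carbonyl carbon. The chlorine sits on the second double bond of the ring, on the carbon next to the carbonyl group that neighbours C5. The ring carbon next to the carbonyl group that neighbours C9 bears a hydrogen.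

Two bonds form. C8-C5 joins the vinyl-bearing carbon to the ring, and O1-C9 joins the end oxygen to the ring. C8-N3 goes from a triple bond to a double bond, and C5-C9 drops to a single bond.

The product `C=C[C:8]1=[N:3][O:1][C@H:9]2C(=O)C=C(Cl)C(=O)[C@@H:5]12` has a new five-membered ring made up of C8, N3, O1, C9 and C5, fused to the six-membered ring along C5-C9. N3 and O1 are now neutral as drawn. C5 and C9 are stereocentres, each bearing its hydrogen, and C8 still carries the vinyl group.

In this class two molecules meet at the saddle point; level, geometries and harmonic frequencies: B3LYP-D3(BJ)/def2-SVP, gas phase; both barriers count from the separated molecules. The energy that vibrations keep at absolute zero, the zero-point energy, differs between starting point and saddle point: that difference is added. 4.1 kcal/mol in electronic energy, 5.0 kcal/mol with zero-point energy: a correction of +0.9 kcal/mol. In the 1,460 reactions counted for this class the median correction is +0.8 kcal/mol, four in five from +0.2 kcal/mol to +1.2 kcal/mol. A margin of 0.6 kcal/mol around the electronic barrier plus 0.8 kcal/mol took in at least four in five of these reactions: keep it for a further reaction. For this reaction the sum is 4.9 kcal/mol, the computed barrier 5.0 kcal/mol: a gap of 0.1 kcal/mol, inside the margin.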